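`c1cn[n:5][c:2]([N:1]=[N+:8]=[N-:9])c1>>c1cn[n:5]2[n:9][n:8][n:1][c:2]2c1`

`COC(=O)c1cc[c:2]([N:1]=[N+:8]=[N-:9])[n:5]n1>>COC(=O)c1cc[c:2]2[n:1][n:8][n:9][n:5]2n1`

One class holds both reactions shown: taken from left to right as drawn, either one is an azide-tetrazole ring closure.

One group separates the two structures: the hydrogen member carries a hydrogen atom on one ring carbon, and the methoxycarbonyl member carries a methoxycarbonyl group on that same ring carbon. On the left-hand side of each reaction stands a six-membered ring of four carbons and two adjacent nitrogens, one of which is N5. C2, next to N5, bears an azide chain, bound through N1, with N8 in the middle and N9 at its end. N8 carries a positive formal charge and N9 a negative one. On the right-hand side of each reaction stands a neutral bicyclic structure. N5-N9 forms; this is the one new bond, and no bond is gone. The new five-membered ring consists of C2, N1, N8, N9 and N5, and it shares C2 and N5 with the six-membered ring. The changed group sits neither on an atom whose bonds change nor next to one: on both sides, one unlabelled ring nitrogen stands between its ring carbon and N5, and two ring carbons stand between that carbon and C2.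

Reactants and products keep their gas-phase structures, and the solvent model is applied to these in a single-point calculation; the four reaction energies are electronic energies, computed at B3LYP-D3(BJ)/def2-SVP; lower means further towards the negative; at 1.0 kcal/mol or less apart, two reaction energies are too close to call; one definition serves both members: right-hand side less left-hand side, taken between the reactant and the product, each at its lowest located minimum.

Taken in the gas phase, the reaction energy is -5.4 kcal/mol in the hydrogen member's case and -4.1 kcal/mol in the methoxycarbonyl member's: the hydrogen member is lower in reaction energy by 1.3 kcal/mol.

In a conductor-like polarizable continuum model of toluene the hydrogen member shows a reaction energy of -7.7 kcal/mol, the methoxycarbonyl member one of -5.8 kcal/mol; the hydrogen member's reaction energy is the lower of the two, by 1.9 kcal/mol.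

The difference, the methoxycarbonyl member's reaction energy less the hydrogen member's, is itself a reaction energy: that of a formal exchange, the methoxycarbonyl member's reaction run forwards and the hydrogen member's run backwards.

As the medium changes, the hydrogen member's reaction energy shifts by -2.3 kcal/mol, the methoxycarbonyl member's by -1.7 kcal/mol; the difference between the two changes by 0.6 kcal/mol, from +1.3 kcal/mol to +1.9 kcal/mol.

Within the class (217 counted pairs from 176 reactions), a pair's difference changes by a median of 0.2 kcal/mol, against 3.1 kcal/mol for a reaction energy alone, both as sizes; in eight pairs out of ten the change is 0.4 kcal/mol or less; ranking is possible in the gas phase for 57 pairs: in the conductor-like model of toluene the ranking comes out the same in 47, opposite in none, too close to call in 10; this pair was itself counted.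

On a further pair from this class, take the difference in the conductor-like model of toluene to be its value in the gas phase: within 0.4 kcal/mol of that value eight times out of ten; of the 57 ranked pairs the ranking survives in 47; single reaction energies are shifted at least twice as much, 3.1 kcal/mol against 0.2 kcal/mol in the median; the counts compare one setting with the other and give no verdict on the continuum model.

This pair's own difference changes by 0.6 kcal/mol between the two settings, outside the rule's 0.4 kcal/mol; and the hydrogen member keeps the lower reaction energy from the gas phase to the conductor-like model of toluene.

How often such an estimate holds was counted on some computed cases of the class; for further cases it may hold less often.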